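A: Take `[CH2:2]=[C:3]([CH2:1][O:4][C:9](=[NH:8])C(F)(F)F)[Si](C)(C)C`. C3 carries the trimethylsilyl group and stands between two carbons: C2, a terminal methylene joined to it by the double bond, and C1, a methylene that carries O4. O4 is bonded to C9, which bears the trifluoromethyl group and a double bond to N8, and N8 carries one hydrogen.

B: And the other side of the arrow?

A: `[CH2:1]=[C:3]([CH2:2][NH:8][C:9](=[O:4])C(F)(F)F)[Si](C)(C)C`. N8-C2 forms and O4-C1 breaks. C9-O4 rises to a double bond, as does C1-C3, while N8-C9 and C3-C2 each drop to a single bond. The trimethylsilyl group stays on C3, and the trifluoromethyl group stays on C9.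

B: What shape do the reacting atoms take at the saddle point?

A: They form a ring of six atoms there, a chair. The saddle point and the minima on both sides were optimised at B3LYP-D3(BJ)/def2-SVP in the gas phase. Every other level is a single point on those geometries.

B: Then two questions stay open. How high is this barrier at each level, and what does going from the geometry's own level to each of the others do to it? Take the shifts before the barriers. What does the dispersion term do?

A: What follows is electronic energy at B3LYP-D3(BJ)/def2-SVP in the gas phase wherever nothing else is named, with each barrier counted from the reactant at its lowest located minimum. On that footing, at B3LYP-D3(BJ)/def2-SVP, in electronic energy, the D3(BJ) dispersion term lowers the barrier, counted from the reactant at its lowest located minimum, by 2.9 kcal/mol.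

B: And the pair M06-2X/6-31G(d) and M06-2X/def2-TZVP, which share a functional and differ in basis set?

A: Going from B3LYP-D3(BJ)/def2-SVP to M06-2X/6-31G(d)//B3LYP-D3(BJ)/def2-SVP, in electronic energy in the gas phase, raises the barrier, counted from the reactant at its lowest located minimum, by 7.0 kcal/mol. For the second of the pair, going from B3LYP-D3(BJ)/def2-SVP to M06-2X/def2-TZVP//B3LYP-D3(BJ)/def2-SVP, in electronic energy in the gas phase, raises the barrier, counted from the reactant at its lowest located minimum, by 5.9 kcal/mol.

B: And the two levels that remain?

A: Going from B3LYP-D3(BJ)/def2-SVP to PBE0-D3(BJ)/def2-TZVP//B3LYP-D3(BJ)/def2-SVP, in electronic energy in the gas phase, raises the barrier, counted from the reactant at its lowest located minimum, by 1.6 kcal/mol. The last of the shifts is this one: going from B3LYP-D3(BJ)/def2-SVP to ωB97X-D/def2-TZVP//B3LYP-D3(BJ)/def2-SVP, in electronic energy in the gas phase, raises the barrier, counted from the reactant at its lowest located minimum, by 4.5 kcal/mol.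

B: Now the barriers themselves, in the same order of levels.

A: With the saddle point and the minima on both sides kept as optimised at B3LYP-D3(BJ)/def2-SVP, the barrier in electronic energy above the reactant at its lowest located minimum in the gas phase comes to 29.5 kcal/mol at B3LYP-D3(BJ)/def2-SVP, 32.5 kcal/mol at B3LYP/def2-SVP, 36.5 kcal/mol at M06-2X/6-31G(d), 35.5 kcal/mol at M06-2X/def2-TZVP, 31.2 kcal/mol at PBE0-D3(BJ)/def2-TZVP and 34.1 kcal/mol at ωB97X-D/def2-TZVP.

B: What does the calculation give for the step from reactant to product as a whole?

A: The geometry's own level gives a reaction energy in electronic energy between the separate, relaxed molecules of the two sides at B3LYP-D3(BJ)/def2-SVP in the gas phase that comes to -23.2 kcal/mol. Next comes a reaction energy in electronic energy between the separate, relaxed molecules of the two sides at B3LYP/def2-SVP//B3LYP-D3(BJ)/def2-SVP in the gas phase that comes to -22.0 kcal/mol. The first of the pair with the shared functional gives a reaction energy in electronic energy between the separate, relaxed molecules of the two sides at M06-2X/6-31G(d)//B3LYP-D3(BJ)/def2-SVP in the gas phase that comes to -19.7 kcal/mol. Its partner gives a reaction energy in electronic energy between the separate, relaxed molecules of the two sides at M06-2X/def2-TZVP//B3LYP-D3(BJ)/def2-SVP in the gas phase that comes to -19.7 kcal/mol. Then comes a reaction energy in electronic energy between the separate, relaxed molecules of the two sides at PBE0-D3(BJ)/def2-TZVP//B3LYP-D3(BJ)/def2-SVP in the gas phase that comes to -22.6 kcal/mol. The list closes with a reaction energy in electronic energy between the separate, relaxed molecules of the two sides at ωB97X-D/def2-TZVP//B3LYP-D3(BJ)/def2-SVP in the gas phase that comes to -22.7 kcal/mol.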